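Bonds to make and break, in `C[S:8]C(F)(F)F.Fc1ccc([C:1](=[O:2])[O:9][OH:5])cc1>>C[S@:8](C(F)(F)F)=[O:5].Fc1ccc([C:1]([OH:2])=[O:9])cc1`: S8-O5 and H5-O2 form, O5-H5 and O5-O9 break. As drawn, from left to right, this step is an oxidation of a sulfide or thiophene at sulfur by a peracid. The sulfide is `C[S:8]C(F)(F)F`. Its sulfur, S8, carries two groups on single bonds, a methyl group and a trifluoromethyl group, and has no bond to oxygen. The peracid is `[O:2]=[C:1]([O:9][OH:5])c1ccc(F)cc1`. It has a six-membered benzene ring with fluorine on one ring carbon and the peracid group on the carbon opposite. In that group C1 is joined to the ring and carries O2 by a double bond and O9 by a single bond. O9 is bonded to O5, and O5 carries H5, the one hydrogen on oxygen in either reactant. The chain runs C1, O9, O5, H5, with O2 as the other oxygen on C1. O5 is the atom that changes partners: it starts between O9 and H5 and ends on S8, with neither of its old neighbours. H5 stays within the acid part, passing from O5 to O2. At carbon the change is one of bond order: O9-C1 rises to a double bond and C1-O2 drops to a single bond. The fluorine, the ring, the methyl group and the trifluoromethyl group are drawn the same on both sides. The sulfoxide `C[S@@:8](=[O:5])C(F)(F)F` is new by its S8-O5 bond, which gives S8 three groups and a configuration specified in the drawing. The carboxylic acid `[O:9]=[C:1]([OH:2])c1ccc(F)cc1` has O9 as its carbonyl oxygen and O2 as its hydroxyl oxygen. Electronic energies in the gas phase, barriers from the separated molecules; both levels on geometries from B3LYP-D3(BJ)/def2-SVP. 11.9 kcal/mol at B3LYP-D3(BJ)/def2-SVP, 11.5 kcal/mol at B3LYP-D3(BJ)/def2-TZVP: this step's barrier moves by -0.4 kcal/mol between the two. Of its class 56 steps are computed alike: for them that move has a median of +0.6 kcal/mol, and eight of ten lie between -0.8 kcal/mol and +2.1 kcal/mol: this step lies inside that span. A next step of this class computed alike: its barrier at B3LYP-D3(BJ)/def2-SVP plus the class's median, give or take 1.5 kcal/mol, is what to expect at B3LYP-D3(BJ)/def2-TZVP: it held in eight of ten or more of these steps. This step's own sum, 12.5 kcal/mol, misses its barrier at B3LYP-D3(BJ)/def2-TZVP by 1.0 kcal/mol: within the allowance.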